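Look at what you are given: `N#CC[C:1](CC#N)=[C:5]=O.FC(F)(F)[C:9]#[CH:6]>>N#CC[C:1]1(CC#N)[C:5](=O)[C:9](C(F)(F)F)=[CH:6]1`. On the left, C1 carries two methylene arms, each ending in a cyano group. C1 is double-bonded to C5, and C5 is double-bonded to oxygen. In the second molecule, C9 carries the trifluoromethyl group, C6 carries a hydrogen, and a triple bond joins the two. On the right, C1-C6 and C5-C9 are new bonds. C1-C5 drops to a single bond, and C9-C6 is drawn as a double bond. Count the ring in the product and you get four atoms.

As drawn, from left to right, this step is a [2+2] cycloaddition of a ketene with an alkyne to a cyclobutenone.

So what is open? How high is the barrier of this step? Is it one number, or does it depend on the kind of energy you quote? And where does the step end up?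

Fix the convention now: here the level is ωB97M-V/def2-TZVP//B3LYP-D3(BJ)/def2-SVP in the gas phase, energies are told in electronic energy and a barrier is measured from the separated molecules, save where something else is named. The calculation places the saddle point at a 29.8 kcal/mol barrier at ωB97M-V/def2-TZVP//B3LYP-D3(BJ)/def2-SVP in the gas phase, in electronic energy, above the separated molecules.

What happens when you bring in zero-point energy? You then read a 29.9 kcal/mol barrier at ωB97M-V/def2-TZVP//B3LYP-D3(BJ)/def2-SVP in the gas phase, in electronic energy with zero-point energy, above the separated molecules. Going from electronic energy to electronic energy with zero-point energy at B3LYP-D3(BJ)/def2-SVP in the gas phase moves the barrier, counted from the separated molecules, by 0.1 kcal/mol: the two values count as about the same.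

Enthalpy is the next stop, and for the same saddle point you find a 29.5 kcal/mol barrier at ωB97M-V/def2-TZVP//B3LYP-D3(BJ)/def2-SVP in the gas phase, in enthalpy, above the separated molecules. Going from electronic energy to enthalpy at B3LYP-D3(BJ)/def2-SVP in the gas phase moves the barrier, counted from the separated molecules, by 0.3 kcal/mol: the two values count as about the same.

And free energy? Here the computed value is a 41.4 kcal/mol barrier at ωB97M-V/def2-TZVP//B3LYP-D3(BJ)/def2-SVP in the gas phase, in free energy (harmonic, 1 atm), above the separated molecules. Going from electronic energy to free energy (harmonic, 1 atm) at B3LYP-D3(BJ)/def2-SVP in the gas phase raises the barrier, counted from the separated molecules, by 11.6 kcal/mol.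

What is the treatment of low modes after Grimme? It gives each vibration an entropy between that of a harmonic oscillator and that of a free rotor, the softer the vibration the closer to the rotor. With that treatment, you arrive at a 42.7 kcal/mol barrier at ωB97M-V/def2-TZVP//B3LYP-D3(BJ)/def2-SVP in the gas phase, in free energy (low modes after Grimme, 1 atm), above the separated molecules. Going from electronic energy to free energy (low modes after Grimme, 1 atm) at B3LYP-D3(BJ)/def2-SVP in the gas phase raises the barrier, counted from the separated molecules, by 12.9 kcal/mol.

One choice remains, the standard state. Change it, and the harmonic treatment gives a 39.5 kcal/mol barrier at ωB97M-V/def2-TZVP//B3LYP-D3(BJ)/def2-SVP in the gas phase, in free energy (harmonic, 1 M), above the separated molecules. The treatment after Grimme then gives a 40.8 kcal/mol barrier at ωB97M-V/def2-TZVP//B3LYP-D3(BJ)/def2-SVP in the gas phase, in free energy (low modes after Grimme, 1 M), above the separated molecules.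

Where does the step lead? The step has a -42.0 kcal/mol reaction energy at ωB97M-V/def2-TZVP//B3LYP-D3(BJ)/def2-SVP in the gas phase, in electronic energy, between the minima at the two ends of the path. The step shows a -42.2 kcal/mol reaction energy at B3LYP-D3(BJ)/def2-SVP in the gas phase, in electronic energy, between the minima at the two ends of the path.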